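Notes to self on this step, forecast first. The forecaster could see the two structures, the bonds that change, the level, the medium and what was asked. It could see no energy, no length and no bond order from the calculation.

The reaction as drawn is `COC(=O)[N:5]=[N+:8]=[N-:9].CC(C)N1C(=O)[CH:7]=[CH:6]C1=O>>COC(=O)[N:5]1[N:8]=[N:9][C@@H:6]2C(=O)N(C(C)C)C(=O)[C@H:7]12`. As drawn, from left to right, this step is a 1,3-dipolar cycloaddition of an azide to an alkene. Partner A is `COC(=O)[N:5]=[N+:8]=[N-:9]`, which bears N5, N8 and N9, and partner B is `CC(C)N1C(=O)[CH:7]=[CH:6]C1=O`, which bears C6 and C7.

Reading the drawing: in partner A the chain N5, N8, N9 is the azide, and the ester group sits on N5. Partner B is a five-membered ring with an isopropyl group on its nitrogen. C6 and C7 are joined by the double bond of that ring, and each has a carbonyl group next to it. Two bonds form, N5-C7 and N9-C6, and they close a new five-membered ring of N5, N8, N9, C6 and C7. N5-N8 drops to a single bond, and so does C7-C6. In the product this new ring is fused to the ring of partner B at C6 and C7, with the ester group on N5 and with N8 and N9 joined by a double bond.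

The forecaster reasoned that the ester group on N5 would leave the azide electron-poor. It reasoned that the carbonyl groups beside C6 and C7 would leave the alkene electron-poor as well. The forecaster concluded that the orbital interaction between two such partners would be weak, and that this would push the barrier up. On the lengths, the forecaster mistook N9 for the more nucleophilic end, which in an azide is the substituted nitrogen, here N5. On that mistaken premise, it expected the ester-bearing N5 to be the poorer donor. The forecaster assumed that C6 and C7 were equivalent. The bond from N9 should then be the more advanced, so N9-C6 was expected to be shorter than N5-C7 at the transition state. The forecaster pictured both forming bonds as unfinished, the alkene as largely intact and the azide as modestly bent. It concluded that the transition state would be central.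

Now the calculation. What follows is electronic energy at ωB97M-V/def2-TZVP on geometries from B3LYP-D3(BJ)/def2-SVP in the gas phase, with each barrier counted from the separated molecules, wherever nothing else is named. The energy at the saddle point splits into a cost for each partner and a term between them. The 24.8 kcal/mol of electronic energy to distort partner A, the 8.0 kcal/mol of electronic energy to distort partner B and the electronic interaction energy of -22.0 kcal/mol between them add up to the barrier of 10.8 kcal/mol in electronic energy above the separated molecules at B3LYP-D3(BJ)/def2-SVP in the gas phase. The electronic distortion energy of partner A at B3LYP-D3(BJ)/def2-SVP in the gas phase, 24.8 kcal/mol, is larger than that of partner B, 8.0 kcal/mol. The barrier itself comes out as an 18.1 kcal/mol barrier at ωB97M-V/def2-TZVP//B3LYP-D3(BJ)/def2-SVP in the gas phase, in electronic energy, above the separated molecules. The blind forecast of 22.0 kcal/mol for the barrier in electronic energy above the separated molecules at ωB97M-V/def2-TZVP//B3LYP-D3(BJ)/def2-SVP in the gas phase was 3.9 kcal/mol too high. For the step as a whole, the calculation has a -27.7 kcal/mol reaction energy at ωB97M-V/def2-TZVP//B3LYP-D3(BJ)/def2-SVP in the gas phase, in electronic energy, between the separate, relaxed molecules of the two sides.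

Next, the geometry. The saddle point has a single imaginary frequency of 403i cm-1. The optimised structure has an N5-C7 distance of 2.06 Å at the transition state. The forecast of 2.30 Å for N5-C7 was 0.24 Å too long. Its partner bond stands at an N9-C6 distance of 2.13 Å. The forecast of 2.15 Å for N9-C6 was 0.02 Å too long, which counts as a hit. But the guess that N9-C6 would be shorter than N5-C7 does not hold. The finished ring has an N5-C7 distance of 1.46 Å at the product end of the path and an N9-C6 distance of 1.49 Å.

Last question: how far along is the saddle point? The charges are IAO charges and the bond orders are of Wiberg's kind, in the IAO basis, at B3LYP-D3(BJ)/def2-SVP. The bond order of N5-C7 at the transition state, 0.37, and that of N9-C6, 0.37, are about the same. The bonds of the old framework stand at a bond order of 1.35 for N5-N8 at the transition state, a bond order of 1.44 for C7-C6 and a bond order of 2.16 for N8-N9. N5-C7 has made 39% of its change in bond order, and N9-C6 has made 38% of its change in bond order. On average the two forming bonds stand at 39% of their change in bond order. The blind forecast that the transition state would be central does not hold: the saddle point is early.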